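`CC(=O)N[C@H]1C[C@@H:8]2[CH:1]=[N:2][C@@:4]1(C)[N:3]=[N:7]2`

C4-N3 and N7-C8 are the two bonds that have to break in this reaction, and you can read them straight off the drawing: `CC(=O)N[C@H]1C[C@@H:8]2[CH:1]=[N:2][C@@:4]1(C)[N:3]=[N:7]2>>CC(=O)N[C@H]1C[CH:8]=[CH:1][N:2]=[C:4]1C.[N:7]#[N:3]`.

As drawn, from left to right, this step is a retro-Diels-Alder loss of dinitrogen from the bicyclic adduct of an azine and an alkene.

What are you looking at on the left? It is a bicyclic molecule with C4 and C8 as its bridgeheads. Three bridges of two atoms each join them: C1 and N2 with a double bond between them, N3 and N7 with a double bond between them, and a saturated bridge of two carbons. Every ring of this bicycle has six atoms.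

And on the right? You have two molecules. One is dinitrogen, N3 and N7 joined by a triple bond. The other is a single ring of six atoms, one of them nitrogen.

Which bonds are new? No two atoms that were apart on the left are joined on the right, and the new bonds are new in order alone. C8-C1 rises to a double bond, C4-N2 rises to a double bond, and C1-N2 drops to a single bond. N3-N7 is double on the left and triple on the right.

What sits at the reacting atoms? C4 carries a methyl group and C8 a hydrogen. The carbon bonded to C4 in the saturated bridge carries an acetamido group, and a methylene group links that carbon to C8.

A reaction energy is the difference between the separate, relaxed molecules of the two sides; the comparison is of electronic energies in the gas phase; both levels are run on one set of geometries, from B3LYP-D3(BJ)/def2-SVP.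

This step's reaction energy is -36.9 kcal/mol at M06-2X/def2-TZVP and -34.7 kcal/mol at ωB97M-V/def2-TZVP: the reaction energy shifts by +2.2 kcal/mol.

Over 538 counted steps of this class, shifts run from +1.8 kcal/mol to +2.5 kcal/mol in eight cases of ten, with a median of +2.1 kcal/mol; this step, one of those counted, lies inside that span.

As to a further step of the class, its reaction energy at M06-2X/def2-TZVP plus 2.1 kcal/mol stands for the one at ωB97M-V/def2-TZVP, give or take 0.4 kcal/mol, that span's farthest reach from its median; such a margin covers the move from one level to the other and says nothing of the error left at the second.

On this step: -36.9 kcal/mol plus 2.1 kcal/mol gives -34.8 kcal/mol, where ωB97M-V/def2-TZVP gives -34.7 kcal/mol; the two values lie 0.1 kcal/mol apart, inside the margin.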